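Begin at the reactant end of the path, before any bond has started to change. Here is the step as drawn, with labels on the reacting atoms: `C[SiH:1](C)[C@@H:6]1[CH:2]=[CH:5][CH:3]=[C:8]1c1cc(F)cc(F)c1>>C[SiH:1](C)[C@:8]1(c2cc(F)cc(F)c2)[CH:6]=[CH:2][CH:5]=[CH:3]1`. As drawn, from left to right, this step is a [1,5]-sigmatropic shift of a silyl group around a cyclopentadiene ring.

What are you looking at on the left? You see a five-membered carbon ring, and its atoms run C6, C2, C5, C3, C8 and back to C6. C6 is the one saturated ring carbon: it carries a hydrogen and the silicon atom Si1. Si1 in turn carries two methyl groups and a hydrogen of its own. The two double bonds of the ring are C5-C2 and C8-C3. And what stands next to the reacting atoms? C8 is the direct ring neighbour of C6, and it carries no hydrogen. It bears an aryl group instead, a phenyl ring with a fluorine atom on each of its two meta positions. C2, C5 and C3 each carry one hydrogen.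

Now look at the right side. Where has the silicon gone? Si1 stands on C8, the carbon with the aryl group. C8 is now the saturated ring carbon, with silicon, the aryl group and two ring neighbours around it. C6 keeps its hydrogen and has become a doubly bonded ring carbon.

Which bonds change, then? Si1-C8 forms. Si1-C6 breaks. Inside the ring, four bonds change their order. C6-C2 rises to a double bond, and C3-C5 rises to a double bond. C8-C3 drops to a single bond, and C5-C2 drops to a single bond. The product again has a five-membered ring with two double bonds, and it has the same atoms as the reactant. What stays where it was? The two methyl groups and the hydrogen stay on Si1, and the aryl group stays on C8.

At B3LYP-D3(BJ)/def2-SVP in the gas phase: electronic energies, counted from the minimum at the reactant end of the path; a bond's progress is the share made of its change in Wiberg bond order between the path's two ends. 17.1 kcal/mol up to the saddle point, +7.1 kcal/mol from end to end of the path. At the saddle point Si1-C8 measures 2.22 Å (bond order 0.36) and Si1-C6 measures 2.21 Å (bond order 0.38). At the saddle point the two forming and breaking bonds have come 52% of their way on the mean; its class, 152 steps computed alike, has a median of 51%, with eight of ten from 49% to 54%: this step lies inside that span. Up to a reaction energy of +1.4 kcal/mol, their median, these steps make up the half with the lower reaction energies, with saddle points at a median of 50%; the other half at 52%: in this class the bonds have come less far at the saddle points of the steps with the lower reaction energies; this step is of the half with the higher reaction energies. Its class beside two others computed alike, in the order of their median reaction energies; each gives that median and the median of how far the bonds have come at the saddle points: 67 steps of the kind a diimide reduction of an alkyne: -89.5 kcal/mol, 15%; 68 steps of the kind a [2+2] cycloaddition of two ketenes to a cyclobutane-1,3-dione: -27.8 kcal/mol, 39%; this step's own class, 152 steps: +1.4 kcal/mol, 51%. Eight of ten or more of the steps of this step's class keep within 3 points of its median; allow for as much on a next step of the class; less far the lower that next step's reaction energy.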